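I stand at the reactant end, with every bond as drawn. The step is this: `C1CCC([C:3](=[CH2:6])[CH2:4][N:9]=[N+:1]=[N-:8])C1>>C1CCC([C:3]([CH2:6][N:8]=[N+:1]=[N-:9])=[CH2:4])C1`. The step drawn here, read from left to right, is a [3,3]-sigmatropic shift of an allylic azide (Winstein rearrangement). The molecules on the two sides of this step are the same, though atoms have changed places: the step is degenerate.

I read the left side atom by atom. A five-membered carbon ring stands in the molecule. It hangs on C3. C3 carries a double bond to C6 and a single bond to C4. C6 is a bare methylene end. C4 is a methylene too, and it holds the azide chain through N9. That chain runs N9, N1, N8, with N1 in the middle. N8 is the free end.

Now the right side. C6 holds the chain through N8. C4 is the bare methylene end, double-bonded to C3. N9 is the free end. The ring stays on C3, and N1 stays in the middle.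

One bond must form and one must break. N8-C6 forms. N9-C4 breaks. C3-C6 drops to a single bond. C4-C3 rises to a double bond. N9-N1 and N1-N8 are drawn double on both sides, and I give them no change of my own.

That is the drawing. I commit to this reading and walk the path. Now I want numbers. For the energies, unless the sentence names something else, read every energy as electronic energy at B3LYP-D3(BJ)/def2-SVP in the gas phase and every barrier as measured from the minimum at the reactant end of the path. For the bond orders, the charges are IAO charges and the bond orders are of Wiberg's kind, in the IAO basis.

The atoms to watch are N8 and C6 on one side, N9 and C4 on the other: once 4% of the stretch of the path in which the bonds change lies behind, the electronic energy at B3LYP-D3(BJ)/def2-SVP in the gas phase has come to 9.2 kcal/mol above the minimum at the reactant end of the path; N8-C6 measures 2.60 Å (bond order 0.05), N9-C4 measures 1.54 Å (0.87).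

How high is the barrier? The climb comes out as a 25.0 kcal/mol barrier above the minimum at the reactant end of the path, in electronic energy at B3LYP-D3(BJ)/def2-SVP in the gas phase. Beside it stands a 27.3 kcal/mol barrier above the minimum at the reactant end of the path, in electronic energy at ωB97M-V/def2-TZVP//B3LYP-D3(BJ)/def2-SVP in the gas phase.

Where does the transition state lie? The transition state lies at 50% of the stretch of the path in which the bonds change.

How far has the change in bond order come there? At the transition state the two forming and breaking bonds stand, on average, at 50% of their change in bond order; under 40% counts as early and over 60% as late, so it is central; the per cent of the stretch measures something else, the place on the way. Along the path the bonds change in one stage.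

I return to N8, C6, N9 and C4: once 50% of the stretch of the path in which the bonds change lies behind, the electronic energy at B3LYP-D3(BJ)/def2-SVP in the gas phase has come to 25.0 kcal/mol above the minimum at the reactant end of the path; N8-C6 measures 2.07 Å (bond order 0.39), N9-C4 measures 2.09 Å (0.38).

Next, from the point at 50% of that stretch the energy has 25.2 kcal/mol yet to fall to the minimum at the product end of the path. The calculation gives a -0.2 kcal/mol reaction energy between the minima at the two ends of the path, in electronic energy at B3LYP-D3(BJ)/def2-SVP in the gas phase.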